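On seeing the two structures, the forecaster thought of a cycloaddition in which both new bonds would be made in one transition state. The drawn structures set the frame. Partner A is `[cH:1]1[cH:6][cH:8]o[cH:2]1`, which bears C1, C2, C6 and C8, and partner B is `O=C1[CH:7]=[CH:4]C(=O)C(Cl)=C1`, which bears C4 and C7. The whole step is `o1[cH:8][cH:6][cH:1][cH:2]1.O=C1C=C(Cl)C(=O)[CH:4]=[CH:7]1>>O=C1C=C(Cl)C(=O)[C@H:4]2[C@H:2]3O[C@H:8]([CH:6]=[CH:1]3)[C@@H:7]12`. The five-membered ring of partner A offers its four carbon atoms, and partner B offers that ring double bond which bears only hydrogen atoms; the chlorine atom stands on the other double bond of its six-membered ring. C8-C7 forms and C2-C4 forms. C8-C6 drops to a single bond, C1-C2 drops to a single bond, and C7-C4 drops to a single bond, while C6-C1 rises to a double bond. The path considered is the exo one, and the reacting atoms form a ring of six atoms at the saddle point.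

The forecaster reasoned that the two carbonyl groups beside C4 and C7 should make partner B a good taker of electrons, and that the chlorine atom should add to this by induction. It reasoned that partner A should be a reluctant partner, since its ring would have to give up its cyclic stabilisation. From these two opposed influences the forecaster expected a barrier that a dispersion-corrected treatment in the gas phase would place in a middling range. The forecaster argued that the chlorine atom would be remote from the reacting carbons, so C4 and C7 should be almost alike electronically. It therefore expected the two new bonds to have almost the same length at the saddle point, with C2-C4 guessed as the slightly shorter one. The forecaster thought that the sacrifice made by partner A should leave the reaction only mildly exothermic, so the transition state was expected to be central, with forming bonds of the length it judged typical of such a cycloaddition.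

The geometry comes before any energy. The optimised saddle point has a C8-C7 distance of 2.03 Å at the transition state. For this bond, the forecast of 2.26 Å for C8-C7 was 0.23 Å too long. The other new bond shows a C2-C4 distance of 2.12 Å. The forecast of 2.22 Å for C2-C4 was 0.10 Å too long, which counts as a hit. The guess that C2-C4 would be the slightly shorter bond does not hold, however: C8-C7 is the shorter one. The structure is characterised by a single imaginary frequency of 510i cm-1.

How far the electrons have moved is a separate question, and it needs a convention: the bond orders are of Wiberg's kind, in the IAO basis and the charges are IAO charges, at B3LYP-D3(BJ)/def2-SVP. By that count, C8-C7 stands at 53% of its change in bond order at the transition state, and C2-C4 stands at 47% of its change in bond order. The calculation also finds that on average the two forming bonds stand at 50% of their change in bond order. On the place of the saddle point along the path, the blind forecast that the transition state would be central holds: the saddle point is central.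

The charge that passes between the molecules can be stated as well: partner A has given up 0.22 e of charge at the transition state.

There remains the height of the barrier. A word on conventions: energies are given in electronic energy at ωB97M-V/def2-TZVP//B3LYP-D3(BJ)/def2-SVP in the gas phase, unless something else is named, and a barrier is counted from the separated molecules. The dependence on the functional and the basis set is documented on fixed geometries: keeping the structures of the saddle point and of the minima on both sides as B3LYP-D3(BJ)/def2-SVP gave them, the barrier in electronic energy above the separated molecules in the gas phase is 12.5 kcal/mol at B3LYP-D3(BJ)/def2-SVP, 7.6 kcal/mol at PBE0-D3(BJ)/def2-SVP, 10.5 kcal/mol at PBE0-D3(BJ)/def2-TZVP, 14.5 kcal/mol at ωB97X-D/6-311+G(d,p) and 14.6 kcal/mol at ωB97M-V/def2-TZVP. Across the whole step the computation yields a reaction energy in electronic energy between the separate, relaxed molecules of the two sides at ωB97M-V/def2-TZVP//B3LYP-D3(BJ)/def2-SVP in the gas phase that comes to -11.9 kcal/mol. The reference value for the climb is a barrier of 14.6 kcal/mol in electronic energy above the separated molecules at ωB97M-V/def2-TZVP//B3LYP-D3(BJ)/def2-SVP in the gas phase. Against that value, the blind forecast of 14.0 kcal/mol for the barrier in electronic energy above the separated molecules at ωB97M-V/def2-TZVP//B3LYP-D3(BJ)/def2-SVP in the gas phase was 0.6 kcal/mol too low, which counts as a hit.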